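Look at this reaction as drawn, and at the groups that sit on or next to the atoms that react: `C/[N:5]=[CH:9]/[CH-:6][N+:8]#[C:2]c1cccc(C#N)c1>>C[n:5]1[cH:9][cH:6][n:8][c:2]1-c1cccc(C#N)c1`. The step drawn here, read from left to right, is a ring closure of a C-imidoyl nitrile ylide to an imidazole.

What sits at C2 and N5, the two atoms that become joined? C2 carries a phenyl ring with a cyano group in the meta position, and N5 carries a methyl group. And what is the molecule on the left? It is an open chain of five atoms, running from N5 through C9, C6 and N8 to C2. A double bond joins N5 to C9, and a triple bond joins N8 to C2. C6 bears a formal negative charge and N8 a formal positive charge, with the two charged atoms directly bonded. What stands on the right? You have an imidazole: the two ends of the chain are joined into a five-membered ring, and it bears no formal charge. Which bond is new? C2-N5 forms, and it closes the ring. Which bonds are gone? None of the drawn bonds breaks outright. Write the ring with its double bonds placed, and you can read off the rest. C2-N8 is drawn as a double bond on the right. C9-N5 drops to a single bond. C6-C9 rises to a double bond.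

Both reaction energies are differences between the reactant and the product, each at its lowest located minimum, product side less reactant side; the level is B3LYP-D3(BJ)/def2-SVP in the gas phase, for geometries and harmonic frequencies too; in this class one molecule becomes another; 298.15 K, every species an ideal gas at 1 atm; the entropy term means minus the temperature times the entropy of the product side less that of the reactant side, so lost entropy shows as a plus. In electronic energy the reaction energy is -59.2 kcal/mol, in free energy -54.1 kcal/mol: this step's correction comes to +5.1 kcal/mol. The correction splits into +2.0 kcal/mol from zero-point energy and thermal enthalpy and +3.1 kcal/mol from the entropy term. Over all 17,607 computed steps in which one molecule becomes another, whatever their class, none larger than 26 non-hydrogen atoms, the median correction is +0.1 kcal/mol, four in five from -1.6 kcal/mol to +3.1 kcal/mol; without a class to go by, the rule by the count of molecules gives the estimate: the electronic reaction energy itself, with a margin of 3.0 kcal/mol. Taken by itself, this class has 77 counted steps with a median correction of +4.9 kcal/mol, and +3.8 kcal/mol to +5.8 kcal/mol holds four in five; this step's own correction lies inside that range. The class's rule gives a further step's reaction energy in free energy as its electronic reaction energy plus 4.9 kcal/mol, and its margin is 1.1 kcal/mol (how far that range reaches from its median: at least four in five of the counted steps stay within that margin); the margins told here describe the correction's spread, not the reaction energy's accuracy. On this step the rule by the count of molecules adds nothing: -59.2 kcal/mol against -54.1 kcal/mol computed, 5.1 kcal/mol apart, outside the count's margin of 3.0 kcal/mol. By the class's median, -59.2 kcal/mol plus 4.9 kcal/mol, the estimate for this step is -54.3 kcal/mol: a gap of 0.2 kcal/mol to the computed -54.1 kcal/mol, inside the class's margin of 1.1 kcal/mol; of the two the class's rule lands nearer. On the same geometries the more reliable ωB97M-V/def2-TZVP gives this step an electronic reaction energy of -66.8 kcal/mol.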